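`O[NH:7][CH2:5]O`

Which bonds have to be made and broken among C5, N7, H5 and H7? Read them off the reaction as drawn: `O[NH:7][CH2:5]O>>O/[N:7]=[CH:5]/O.[H][H]`. A hydrogen-hydrogen bond forms, a carbon-hydrogen bond breaks, a hydrogen-nitrogen bond breaks and a carbon-nitrogen single bond becomes a double bond: this pattern the step shares with the other members of its class, steps that start from one molecule, all from two public data sets, all recomputed at one level. Membership goes by the changing bonds and by which of them share an atom, not by what else the molecule bears; the largest member has 8 non-hydrogen atoms.

Now the reactant, `O[NH:7][CH2:5]O`. It is an open chain of four non-hydrogen atoms: a hydroxyl oxygen, N7, C5 and another hydroxyl oxygen. What does C5 carry? It has its bond to N7, a hydroxyl group, H5 and one further hydrogen that bears no label. And N7? It has its bond to C5, a hydroxyl group and H7. You can see that H5 and H7 stand on neighbouring atoms, with C5-N7 between them. Count the changes: one bond forms, H7-H5, and two break, C5-H5 and N7-H7. C5-N7 counts in neither group: it rises to a double bond. What does the step give you? Two molecules. One is a hydrogen molecule, `[H][H]`, made of H5 and H7. The other is `O/[N:7]=[CH:5]/O`, and what is new in it is the double bond C5-N7: C5 now bears one hydrogen and a hydroxyl group, and N7 bears a hydroxyl group and no hydrogen. At the saddle point, C5, N7, H7 and H5 form a ring of four atoms.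

In this class one molecule passes through the saddle point; its barriers here are measured from the minimum at the reactant end of the path, at B3LYP-D3(BJ)/def2-SVP, on that level's own geometries and harmonic frequencies, the gas ideal at 1 atm, 298.15 K. To reach a free energy of activation the electronic barrier is corrected for zero-point energy, for thermal enthalpy and, through minus the temperature times its change, for entropy. A correction of -7.3 kcal/mol leads from this step's barrier of 93.9 kcal/mol in electronic energy to 86.6 kcal/mol in free energy. A lone molecule gives up neither its translation nor much of its rotation on the way up, so the entropy term stays small: -0.1 kcal/mol. 50 of this class's steps give a median correction of -7.0 kcal/mol; their middle four fifths span -8.6 kcal/mol to -6.2 kcal/mol; the step told here lies inside that range. On a further step of the class take 7.0 kcal/mol off the electronic barrier and keep a margin of 1.6 kcal/mol: that held in at least four of five counted steps. Here: 86.9 kcal/mol with the median correction, 86.6 kcal/mol by the calculation: 0.3 kcal/mol apart, inside the margin.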